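`CO[c:8]1[cH:3][cH:7]o[cH:2]1.C[CH:6]=[O:4]>>CO[C:8]1=[CH:3][C@@H:7]2O[C@H:2]1[C@@H:6](C)[O:4]2`

`CO[c:8]1[cH:3][cH:7]o[cH:2]1.COC[CH:6]=[O:4]>>COC[C@@H:6]1[C@@H:2]2O[C@@H:7]([CH:3]=[C:8]2OC)[O:4]1`

As drawn, from left to right, either reaction is a hetero-Diels-Alder reaction of a diene with a heterodienophile.

What stays the same in both reactions is the furan: a five-membered ring with a methoxy group on C8, in which the ring oxygen joins C2 and C7, and C2, C8, C3 and C7 make up the diene. The partner in each reaction is an aldehyde, whose carbonyl carbon C6 carries a hydrogen and is double-bonded to O4. In the methyl member and the methoxymethyl member alike, two bonds form: C2-C6 and C7-O4. No bond breaks outright. C6-O4 drops to a single bond, C2-C8 and C3-C7 each drop to a single bond, and C8-C3 rises to a double bond. The one group that is changed stands on C6: a methyl group in the methyl member and a methoxymethyl group in the methoxymethyl member, where a methylene carbon bonded to C6 carries the methoxy oxygen. C6 is an atom of the new bond C2-C6, so the changed group sits directly on a reacting atom. Each product is bicyclic: C2, C8, C3, C7, O4 and C6 make a ring of six atoms, the former furan oxygen bridges C2 and C7, and the methoxy group stays on C8.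

No structure is optimised anew in the solvent model: the geometries are the gas-phase ones; the two barriers have the same kind of zero: the separated molecules; electronic energy and the level B3LYP-D3(BJ)/def2-SVP apply to every barrier here; gaps of 1.0 kcal/mol or less are left uncalled. In the gas phase the barrier is 19.4 kcal/mol for the methyl member and 15.6 kcal/mol for the methoxymethyl member, a gap of 3.8 kcal/mol with the methoxymethyl member as the lower. The barriers in a conductor-like polarizable continuum model of acetonitrile are 19.0 kcal/mol for the methyl member and 15.5 kcal/mol for the methoxymethyl member; between the two lies a gap of 3.5 kcal/mol, the methoxymethyl member being the lower. From the gas phase to the conductor-like model of acetonitrile the methyl member's barrier moves by -0.4 kcal/mol and the methoxymethyl member's by -0.1 kcal/mol; with its sign, as the methoxymethyl member's barrier less the methyl member's, the gap reads -3.8 kcal/mol and then -3.5 kcal/mol: a move of 0.3 kcal/mol. With 501 pairs of 513 reactions of this class counted, a barrier's move has a median size of 0.9 kcal/mol, a gap's move one of 0.6 kcal/mol, and eight of ten gaps move by no more than 1.3 kcal/mol; where the gap is called in the gas phase, in 350 pairs, the order holds in the conductor-like model of acetonitrile in 322, turns in none and is too close to call in 28; the count takes in this pair too. If a further pair of this class is in question, the gap in the conductor-like model of acetonitrile is usually found within 1.3 kcal/mol of the gap in the gas phase; a barrier by itself moves by 0.9 kcal/mol in the median, more than a gap (0.6 kcal/mol) but less than twice as far; none of these numbers says how accurate the continuum model is. Here the gap moves by 0.3 kcal/mol, which is within the allowance of 1.3 kcal/mol; the order of the two holds, with the methoxymethyl member the lower in the gas phase as in the conductor-like model of acetonitrile.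

How often such an estimate holds was counted on some computed cases of the class; for further cases it may hold less often.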